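Student: For `c1ccc([C:4]2=[CH:8]C[CH:6]=[CH:3]2)cc1.O=[N+]([O-])[C:1]#[C:9]C(F)(F)F>>O=[N+]([O-])[C:1]1=[C:9](C(F)(F)F)[C@@H:8]2C[C@H:6]1[CH:3]=[C:4]2c1ccccc1`, how high is the barrier, and how far have the new bonds come at the transition state?

Tutor: The forecaster thought at once of the alkyne: its nitro and trifluoromethyl groups would make it extremely poor in electrons. Before we follow that thought further, let us name what we are looking at and read the drawing together.

As drawn, from left to right, this step is a Diels-Alder reaction with an alkyne as the dienophile.

Partner A is `[CH:6]1=[CH:3][C:4](c2ccccc2)=[CH:8]C1`, which bears C3, C4, C6 and C8, and partner B is `O=[N+]([O-])[C:1]#[C:9]C(F)(F)F`, which bears C1 and C9.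

In partner A the ring holds five carbons. C8 and C4 share a double bond, C6 and C3 share another, a single bond joins C4 to C3, and a methylene group links C8 with C6. The phenyl group stands on C4. In partner B, C1 carries the nitro group, C9 carries the trifluoromethyl group, and a triple bond joins the two. Two bonds form, C6-C1 and C8-C9, and they close a new six-membered ring. In the drawn product C3-C4 rises to a double bond, C6-C3 and C4-C8 each drop to a single bond, and C1-C9 is a double bond.

Now back to the forecaster's reasoning. The forecaster reasoned that electron donation from the ring into the alkyne would drive the step. The phenyl group on C4 should push electron density toward C8, and that should make C8 the most nucleophilic carbon of the ring. The nitro group should withdraw most strongly from C9, the carbon beta to it. The forecaster concluded that C8-C9 would pair the strongest donor with the strongest acceptor. C1 should be less electrophilic with the nitro group attached directly to it. The forecaster expected C8-C9 to be clearly ahead at the transition state, and it expected C6-C1 to trail at a longer distance.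

For the barrier, the forecaster reasoned that the five-membered ring would lock the diene in its reactive shape. An alkyne with two such groups should be about as activated as an alkyne can be. Alkynes might be a little less reactive than alkenes, but the forecaster judged that the polarization would outweigh this. The forecaster reasoned that forming bonds of that length and a large exothermicity would place the transition state early.

Now the calculation, one item at a time, beginning with the energy. The setting, unless another is named: electronic energy, ωB97M-V/def2-TZVP//B3LYP-D3(BJ)/def2-SVP, the gas phase, with a barrier measured from the separated molecules.

For the climb to the saddle point the calculation has a barrier of 2.2 kcal/mol at ωB97M-V/def2-TZVP//B3LYP-D3(BJ)/def2-SVP in the gas phase, in electronic energy, above the separated molecules. The blind forecast of 10.0 kcal/mol for the barrier in electronic energy above the separated molecules at ωB97M-V/def2-TZVP//B3LYP-D3(BJ)/def2-SVP in the gas phase was 7.8 kcal/mol too high.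

For the whole step it has a reaction energy of -61.3 kcal/mol at ωB97M-V/def2-TZVP//B3LYP-D3(BJ)/def2-SVP in the gas phase, in electronic energy, between the separate, relaxed molecules of the two sides.

What does reaching the saddle point ask of each molecule? Reshaping costs 8.5 kcal/mol of electronic energy to distort partner A into its transition-state shape at B3LYP-D3(BJ)/def2-SVP in the gas phase. Partner B asks for 10.5 kcal/mol of electronic energy to distort partner B into its transition-state shape at B3LYP-D3(BJ)/def2-SVP in the gas phase. Set against these stands an electronic interaction energy of -23.4 kcal/mol between the two distorted partners at the transition state at B3LYP-D3(BJ)/def2-SVP in the gas phase.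

Which orbitals face each other? The calculation places the HOMO of partner A at -5.8 eV at B3LYP-D3(BJ)/def2-SVP and the LUMO of partner B at -3.7 eV at B3LYP-D3(BJ)/def2-SVP. Across the pair, the gap from the HOMO of partner B to the LUMO of partner A at B3LYP-D3(BJ)/def2-SVP, 7.8 eV, is larger than the gap from the HOMO of partner A to the LUMO of partner B at B3LYP-D3(BJ)/def2-SVP, 2.1 eV.

Next come the two new bonds, one at a time. The optimised saddle point has a C8-C9 distance of 2.18 Å at the transition state. The forecast of 2.15 Å for C8-C9 was 0.03 Å too short, which counts as a hit.

The second new bond stands at a C6-C1 distance of 2.57 Å. The forecast of 2.45 Å for C6-C1 was 0.12 Å too short, which counts as a hit.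

On reaching the product, those two bonds show a C8-C9 distance of 1.54 Å at the product end of the path and a C6-C1 distance of 1.53 Å.

Distances are one yardstick, and bond orders give us another. Bond orders are Wiberg bond orders in the IAO basis and charges are IAO charges, at B3LYP-D3(BJ)/def2-SVP.

The new bonds show a bond order of 0.32 for C8-C9 at the transition state and a bond order of 0.14 for C6-C1. In the ring of partner A we find a bond order of 1.25 for C3-C4, a bond order of 1.62 for C6-C3 and a bond order of 1.41 for C4-C8. The bond between the alkyne carbons shows a bond order of 2.38 for C1-C9.

How far has each new bond come? C8-C9 has made 32% of its change in bond order, and C6-C1 has made 14% of its change in bond order. On average the two forming bonds stand at 23% of their change in bond order. The path runs in one stage. The blind forecast that the transition state would be early holds: the saddle point is early.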